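What can be trusted before any number arrives? Only the drawing: `C/[CH:7]=[CH:6]/[CH:3]=[CH2:9].Clc1ccccc1[CH:2]=[O:8]>>C[C@H:7]1[CH:6]=[CH:3][CH2:9][O:8][C@@H:2]1c1ccccc1Cl`. C7 carries a methyl group, C9 is a bare methylene end, and C2 is an aldehyde carbon bearing O8 and a phenyl ring with chlorine beside the point of attachment.

As drawn, from left to right, this step is a hetero-Diels-Alder reaction of a diene with a heterodienophile.

Which bonds have to change? C7-C2 forms and C9-O8 forms, which closes a six-membered ring. C6-C3 rises to a double bond. C7-C6, C3-C9 and C2-O8 each drop to a single bond.

What could be foreseen from this alone? The forecaster reasoned that the methyl group would enrich the diene only slightly. It thought the chlorine-bearing ring would activate the aldehyde only weakly. The forecaster judged the carbon-oxygen double bond strong and reluctant to react. The forecaster concluded that the barrier should rest on this weak matching. As for the balance of the step, the forecaster reasoned that two pi bonds would give way to two sigma bonds. It expected a release of energy reduced by the loss of the strong carbon-oxygen pi bond and of the conjugation of the diene.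

Before any energy means anything, its terms must be fixed. The setting, unless another is named: electronic energy, ωB97M-V/def2-TZVP//B3LYP-D3(BJ)/def2-SVP, the gas phase, with a barrier measured from the separated molecules.

The saddle point in question is the exo one, with the reacting atoms in a ring of six. How high does it stand? The calculation finds a barrier of 26.7 kcal/mol at ωB97M-V/def2-TZVP//B3LYP-D3(BJ)/def2-SVP in the gas phase, in electronic energy, above the separated molecules. The blind forecast of 27.0 kcal/mol for the barrier in electronic energy above the separated molecules at ωB97M-V/def2-TZVP//B3LYP-D3(BJ)/def2-SVP in the gas phase proved 0.3 kcal/mol too high, which counts as a hit.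

Is that the figure to quote, though? Zero-point energy comes next, with a barrier of 28.7 kcal/mol at ωB97M-V/def2-TZVP//B3LYP-D3(BJ)/def2-SVP in the gas phase, in electronic energy with zero-point energy, above the separated molecules. The enthalpy of activation is the enthalpy of the saddle point minus that of the starting molecules, with thermal motion and the pressure-volume term included. For this step that quantity appears as a barrier of 27.8 kcal/mol at ωB97M-V/def2-TZVP//B3LYP-D3(BJ)/def2-SVP in the gas phase, in enthalpy, above the separated molecules.

And the free energy? The answer is a barrier of 42.2 kcal/mol at ωB97M-V/def2-TZVP//B3LYP-D3(BJ)/def2-SVP in the gas phase, in free energy (harmonic, 1 atm), above the separated molecules. Does the handling of the low modes matter? Here it yields a barrier of 43.1 kcal/mol at ωB97M-V/def2-TZVP//B3LYP-D3(BJ)/def2-SVP in the gas phase, in free energy (low modes after Grimme, 1 atm), above the separated molecules. The standard state is one choice more, and it brings a barrier of 40.3 kcal/mol at ωB97M-V/def2-TZVP//B3LYP-D3(BJ)/def2-SVP in the gas phase, in free energy (harmonic, 1 M), above the separated molecules. With both choices made, the figure stands as a barrier of 41.2 kcal/mol at ωB97M-V/def2-TZVP//B3LYP-D3(BJ)/def2-SVP in the gas phase, in free energy (low modes after Grimme, 1 M), above the separated molecules.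

From where should the count start? The two partners also form a complex, and that minimum offers a zero of its own. From there the saddle point stands at a barrier of 30.2 kcal/mol at ωB97M-V/def2-TZVP//B3LYP-D3(BJ)/def2-SVP in the gas phase, in electronic energy, above the complex of the two partners. The same zero brings a barrier of 34.3 kcal/mol at ωB97M-V/def2-TZVP//B3LYP-D3(BJ)/def2-SVP in the gas phase, in free energy (harmonic, 1 atm), above the complex of the two partners.

Where does the step lead? The path ends with a -21.1 kcal/mol reaction energy at ωB97M-V/def2-TZVP//B3LYP-D3(BJ)/def2-SVP in the gas phase, in electronic energy, between the minima at the two ends of the path. The geometry level has a -16.7 kcal/mol reaction energy at B3LYP-D3(BJ)/def2-SVP in the gas phase, in electronic energy, between the minima at the two ends of the path. The two sides show a -24.7 kcal/mol reaction energy at ωB97M-V/def2-TZVP//B3LYP-D3(BJ)/def2-SVP in the gas phase, in electronic energy, between the separate, relaxed molecules of the two sides. The blind forecast of -18.0 kcal/mol for the reaction energy in electronic energy between the separate, relaxed molecules of the two sides at ωB97M-V/def2-TZVP//B3LYP-D3(BJ)/def2-SVP in the gas phase proved 6.7 kcal/mol too high.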